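Bonds made and broken, by atom labels, are the thing to pin down in this step: `C[Se@:4](=[O:1])[CH2:5][CH2:9]C(=O)C(F)(F)F>>C[Se:4][OH:1].O=C(C(F)(F)F)[CH:9]=[CH2:5]`. The step drawn here, read from left to right, is a selenoxide syn elimination. H9-O1 is new on the product side, while H9-C9 and C5-Se4 are gone from it: one bond forms, two break. H9 passes from C9 to O1. Se4-O1 drops to a single bond, and C9-C5 rises to a double bond. The left side is one molecule, a selenoxide. Se4 is a stereocentre as drawn, carrying a methyl group, the doubly bonded O1 and the methylene carbon C5. C5 is joined to C9, another methylene carbon, and C9 carries a carbonyl group whose carbon bears a trifluoromethyl group. The right side is two molecules. One is a selenenic acid, with a methyl group on Se4 and O1 sitting between Se4 and H9. Selenium has two single bonds there, one to the methyl carbon and one to O1. The other molecule is trifluoromethyl vinyl ketone, an enone in which C9 is attached directly to the carbonyl carbon and C5 is the terminal methylene end. Each reaction energy is taken between the separate, relaxed molecules of the two sides; electronic energies in the gas phase are used throughout; the two levels differ in how the energy is computed, not in the structures: the geometries are those of B3LYP-D3(BJ)/def2-SVP. From M06-2X/def2-TZVP to ωB97M-V/def2-TZVP this step's reaction energy goes from 4.2 kcal/mol to 5.0 kcal/mol; the shift is +0.8 kcal/mol. Among the 99 steps counted for this class, shifts run from +0.6 kcal/mol to +1.4 kcal/mol in eight cases of ten, with a median of +1.0 kcal/mol; this step, one of those counted, lies inside that span. For a further step in this class, the class's rule gives that step's reaction energy at ωB97M-V/def2-TZVP as the one at M06-2X/def2-TZVP plus 1.0 kcal/mol, usually to within 0.4 kcal/mol, that span's farthest reach from its median; the margin tells how well the one level can stand in for the other in this class, not how accurate either is. Worked on this step, 4.2 kcal/mol plus 1.0 kcal/mol makes 5.2 kcal/mol, against 5.0 kcal/mol at ωB97M-V/def2-TZVP, 0.2 kcal/mol away, inside the margin.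

How often such an estimate holds was counted on some computed cases of the class; for further cases it may hold less often.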